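Read from the labelled drawing `C[C:6](=[CH2:8])[N-:9][N+:5]#[C:7]c1cccc(Cl)c1>>C[C:6]1=[N:9][N:5]=[C:7](c2cccc(Cl)c2)[CH2:8]1`, C7 carries the chlorophenyl ring and is triply bonded to N5, which bears the formal positive charge. N5 is joined to N9, which bears the formal negative charge. N9 is bonded to C6, and C6 carries a methyl group and a double bond to the methylene end, C8. The five atoms C7, N5, N9, C6 and C8 thus form an open chain with C7 and C8 at its ends. The step drawn here, read from left to right, is a 1,5-electrocyclisation of an N-vinyl nitrile imine. One new bond, C7-C8, joins those ends, so the product is a five-membered ring. The drawing shows further changes: N9-C6 rises to a double bond, C6-C8 drops to a single bond, and C7-N5, triple in the reactant as drawn, stands double in the product. The chlorophenyl ring stays on C7 and the methyl group stays on C6.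

How high is the barrier to this step, and how far does that number differ from level to level on the same structures? The saddle point and the minima on both sides were optimised at B3LYP-D3(BJ)/def2-SVP in the gas phase, and every other level here is a single point on those geometries. Throughout, energies are given in electronic energy at B3LYP-D3(BJ)/def2-SVP in the gas phase, unless something else is named, and a barrier is counted from the reactant at its lowest located minimum.

The shifts come first, each counted from the level of the optimisation. The opening shift belongs to a level with another functional and another basis set. In electronic energy in the gas phase, the change from B3LYP-D3(BJ)/def2-SVP to M06-2X/def2-TZVP//B3LYP-D3(BJ)/def2-SVP raises the barrier, counted from the reactant at its lowest located minimum, by 1.3 kcal/mol. With the basis set of the optimisation kept, in electronic energy in the gas phase, the change from B3LYP-D3(BJ)/def2-SVP to PBE0-D3(BJ)/def2-SVP//B3LYP-D3(BJ)/def2-SVP moves the barrier, counted from the reactant at its lowest located minimum, by 0.1 kcal/mol, which counts as about the same. For that same functional on a second basis set, in electronic energy in the gas phase, the change from B3LYP-D3(BJ)/def2-SVP to PBE0-D3(BJ)/def2-TZVP//B3LYP-D3(BJ)/def2-SVP lowers the barrier, counted from the reactant at its lowest located minimum, by 1.4 kcal/mol. Finally, in electronic energy in the gas phase, the change from B3LYP-D3(BJ)/def2-SVP to ωB97X-D/def2-TZVP//B3LYP-D3(BJ)/def2-SVP lowers the barrier, counted from the reactant at its lowest located minimum, by 1.1 kcal/mol.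

The barriers themselves come next. For the step that forms C7-C8, level after level on the same structures (the saddle point and the minima on both sides, from B3LYP-D3(BJ)/def2-SVP), the barrier in electronic energy above the reactant at its lowest located minimum in the gas phase reads 17.1 kcal/mol at B3LYP-D3(BJ)/def2-SVP, 16.1 kcal/mol at B3LYP/6-31G(d), 18.4 kcal/mol at M06-2X/def2-TZVP, 17.2 kcal/mol at PBE0-D3(BJ)/def2-SVP, 15.7 kcal/mol at PBE0-D3(BJ)/def2-TZVP and 16.0 kcal/mol at ωB97X-D/def2-TZVP.

What separates the product from the reactant in energy? The calculation finds a reaction energy of -40.9 kcal/mol in electronic energy between the reactant and the product, each at its lowest located minimum at B3LYP-D3(BJ)/def2-SVP in the gas phase, and beside it stands a reaction energy of -43.9 kcal/mol in electronic energy between the reactant and the product, each at its lowest located minimum at B3LYP/6-31G(d)//B3LYP-D3(BJ)/def2-SVP in the gas phase. Next come a reaction energy of -46.0 kcal/mol in electronic energy between the reactant and the product, each at its lowest located minimum at M06-2X/def2-TZVP//B3LYP-D3(BJ)/def2-SVP in the gas phase and a reaction energy of -45.8 kcal/mol in electronic energy between the reactant and the product, each at its lowest located minimum at PBE0-D3(BJ)/def2-SVP//B3LYP-D3(BJ)/def2-SVP in the gas phase. The remaining two are a reaction energy of -46.8 kcal/mol in electronic energy between the reactant and the product, each at its lowest located minimum at PBE0-D3(BJ)/def2-TZVP//B3LYP-D3(BJ)/def2-SVP in the gas phase and a reaction energy of -49.1 kcal/mol in electronic energy between the reactant and the product, each at its lowest located minimum at ωB97X-D/def2-TZVP//B3LYP-D3(BJ)/def2-SVP in the gas phase.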